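In `COC(=O)[c:6]1c(=O)o[cH:3][cH:5][cH:1]1.CC(=O)O[CH:4]=[CH2:2]>>COC(=O)[C@:6]12C(=O)O[C@H:3]([CH:5]=[CH:1]1)[CH2:2][C@@H:4]2OC(C)=O` the bonds to make are C6-C4 and C3-C2, and the bonds to rework are C6-C1, C1-C5, C5-C3 and C4-C2.

The step drawn here, read from left to right, is a Diels-Alder reaction of a 2-pyrone with an alkene.

Start with the ring partner, `COC(=O)[c:6]1[cH:1][cH:5][cH:3]oc1=O`, a six-membered lactone. Walking round the ring from the lactone carbonyl carbon, one meets C6, C1, C5 and C3, then the ring oxygen, which closes back onto the carbonyl carbon. The diene runs along C6, C1, C5 and C3, with C6 and C3 as its two ends. These ends carry different groups. C6 bears a methyl ester group and stands right next to the lactone carbonyl carbon, and it has no hydrogen. C3 bears one hydrogen and is bonded directly to the ring oxygen. The inner carbons, C1 and C5, each carry one hydrogen.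

The other partner is `[CH2:2]=[CH:4]OC(C)=O`, a two-carbon alkene. C4 carries one hydrogen and an acetate group, attached through its oxygen. C2 is a plain methylene end with two hydrogens.

The pairing as drawn joins the acetate-bearing C4 to the ester-bearing C6, and the methylene end C2 to C3, the carbon on the ring oxygen. As C6-C4 and C3-C2 form, C6-C1 drops to a single bond and C5-C3 drops to a single bond. C1-C5 rises to a double bond, and C4-C2 drops to a single bond. Every atom of both partners stays in the product, and nothing leaves.

The product is `COC(=O)[C@:6]12[CH:1]=[CH:5][C@H:3]([CH2:2][C@@H:4]1OC(C)=O)OC2=O`, a bridged bicycle with C6 and C3 as its bridgeheads. Three bridges link them: the lactone unit of carbonyl carbon and ring oxygen, the alkene unit C1-C5, and the saturated unit of C4 and C2. C6 ends up with four carbon neighbours: the ester carbon, the lactone carbonyl carbon, C1 and C4. C3 ends up with the ring oxygen, C5, C2 and its hydrogen. C4 keeps its acetate group and its hydrogen and now has C6 and C2 as carbon neighbours. C2 is now a methylene group between C3 and C4. The product as drawn has defined stereocentres at C6, C3 and C4.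

How far a bond has come means the share that it has made of its change in Wiberg bond order between the path's two ends; energies are electronic, at B3LYP-D3(BJ)/def2-SVP, in the gas phase, counted from the complex of the two partners. This step's barrier is 21.3 kcal/mol and its reaction energy -14.9 kcal/mol. The saddle point has C6-C4 at 2.49 Å (bond order 0.24) and C3-C2 at 1.98 Å (bond order 0.50). There the two forming bonds have come 39% of their way on the mean; in its class, 181 steps computed alike, the median is 40% and eight of ten lie between 37% and 43%: this step lies inside that span. Halved at the median of their reaction energies, -14.4 kcal/mol, these steps show a median of 40% at the saddle points of the more downhill half and of 41% in the other half: within a point of each other: in this class the two halves do not part; this step is of the more downhill half. Three classes, computed alike and ordered by their median reaction energies, each with that median and, behind it, the median of how far the bonds have come at its saddle points: 78 steps of the kind a Diels-Alder reaction with an alkyne as the dienophile: -54.9 kcal/mol, 29%; this step's own class, 181 steps: -14.4 kcal/mol, 40%; 421 steps of the kind an azide-tetrazole ring closure: +1.0 kcal/mol, 36%. Eight of ten or more of the steps of this step's class keep within 3 points of its median; allow for as much on a next step of the class. With the geometries unchanged, a better level, ωB97M-V/def2-TZVP, gives this step a reaction energy of -23.1 kcal/mol. At ωB97M-V/def2-TZVP the median reaction energy for this step's class would be about -21 kcal/mol in place of -14.4 kcal/mol. At ωB97M-V/def2-TZVP the median reaction energy for the azide-tetrazole ring closure would be about -5 kcal/mol in place of +1.0 kcal/mol, so over half of the steps counted for it are downhill, not uphill.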